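Let us begin with what the two paths share. Both start from the same pair of molecules, `[CH:8]#[N+:6][CH2-:1]` and `CC(C)(C)O[C:9](C)=[CH2:4]`. Take the chain of three heavy atoms: C8 carries one hydrogen and a triple bond to N6, N6 bears the positive charge, and C1 is a methylene end with the negative charge. Now take the other molecule: C9 carries a methyl group and, through oxygen, a tert-butyl group, and C4 is the methylene end of the double bond to C9. On both paths the two ends of the chain join the two ends of that double bond, two bonds form, and each product holds a five-membered ring. On both, C9-C4 drops to a single bond and C8-N6 drops to a double bond.

The fork lies in which end meets which. Path 2 is drawn as `[CH:8]#[N+:6][CH2-:1].CC(C)(C)O[C:9](C)=[CH2:4]>>CC(C)(C)O[C@:9]1(C)[CH:8]=[N:6][CH2:1][CH2:4]1`: C8-C9 and C1-C4 form, and the product is `CC(C)(C)O[C@]1(C)C=NCC1`. Path 1 is drawn as `[CH:8]#[N+:6][CH2-:1].CC(C)(C)O[C:9](C)=[CH2:4]>>CC(C)(C)O[C@@:9]1(C)[CH2:1][N:6]=[CH:8][CH2:4]1`: C8-C4 and C1-C9 form, and the product is `CC(C)(C)O[C@]1(C)CC=NC1`. We have three questions on the board. How far have the new bonds come at each transition state? How high is each barrier? Can we name one path over the other?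

We need one convention for what comes next: by bond order is meant the Wiberg bond order in the IAO basis, at B3LYP-D3(BJ)/def2-SVP. Let us walk along path 2 and stop at its transition state. There the calculation finds that C8-C9 at the transition state of path 2, 2.43 Å, is longer than C1-C4, 2.37 Å. Turning from lengths to progress, at the transition state of path 2, C1-C4 and C8-C9 are about equally far along. Now we walk along path 1 and ask the same things of its two new bonds. The optimised structure tells us that C1-C9 at the transition state of path 1, 2.42 Å, is longer than C8-C4, 2.36 Å. As for progress, C8-C4 and C1-C9 are about equally far along at the transition state of path 1.

Now for the heights. The level is ωB97M-V/def2-TZVP//B3LYP-D3(BJ)/def2-SVP in the gas phase, the energies are given in electronic energy and a barrier is counted from the separated molecules, unless something else is named. Placing both paths on one scale, we find that the barrier in electronic energy above the separated molecules at ωB97M-V/def2-TZVP//B3LYP-D3(BJ)/def2-SVP in the gas phase on path 2, 13.5 kcal/mol, and that on path 1, 14.2 kcal/mol, are about the same. Written as a gap, the barrier in electronic energy above the separated molecules at ωB97M-V/def2-TZVP//B3LYP-D3(BJ)/def2-SVP in the gas phase of path 1 and that of path 2 lie 0.7 kcal/mol apart, which counts as about the same. So can we name one path over the other? Path 2 and path 1 lie too close to name a winner.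

What, then, of the transition states themselves? Where do they stand on the way from the separated pair to the ring? The transition state is early in both paths. And how do the two look side by side? The two paths are about the same in the mean share of their change in bond order that the two forming bonds have made and the synchronicity, all at the transition state. The difference we can read off the drawing stays the one we began with: C9 bonds to C8 on path 2 and to C1 on path 1.

The two products hold the same atoms in a different order. How do they compare in energy at the end of each path? The reaction energy in electronic energy between the separate, relaxed molecules of the two sides at ωB97M-V/def2-TZVP//B3LYP-D3(BJ)/def2-SVP in the gas phase on path 2, -69.7 kcal/mol, and that on path 1, -70.2 kcal/mol, are about the same. One last question for the board: how high do the barriers come out at the level of the geometries? The barrier in electronic energy above the separated molecules at B3LYP-D3(BJ)/def2-SVP in the gas phase on path 2, 10.6 kcal/mol, and that on path 1, 11.3 kcal/mol, are about the same.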